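What does this step do to the bonds of the ring, and what do the two calculations give for its barrier?

Start with the drawing, `CC(C)O[c:5]1[n:7][n:9][cH:6][n:3][n:4]1.[CH:10]#[CH:1]>>CC(C)O[C@:5]12[N:7]=[N:9][C@H:6]([N:3]=[N:4]1)[CH:1]=[CH:10]2`, and with what sits on the two ring carbons that react: C5 carries an isopropoxy group, bonded through its oxygen, and C6 carries a hydrogen. Each of these carbons has two ring nitrogens beside it: N4 and N7 on C5, N3 and N9 on C6. The ring is a six-membered tetrazine, with the nitrogen pairs N7-N9 and N4-N3 linking the two carbons. The partner is acetylene, whose C10 and C1 each carry one hydrogen.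

The step drawn here, read from left to right, is a Diels-Alder reaction of an azine with an alkyne.

The two new bonds are C5-C10 and C6-C1, so the alkyne spans the ring from one carbon to the opposite one. C10-C1 drops to a double bond. C5-N4, C5-N7, N3-C6 and N9-C6 each drop to a single bond, and N4-N3 and N7-N9 each rise to a double bond. C5 and C6, each now bonded to four atoms, are the bridgeheads of a new bicyclic skeleton with three two-atom bridges: N7 and N9, N4 and N3, C10 and C1.

Both barriers are electronic energies in the gas phase, counted from the separated molecules, on geometries from B3LYP-D3(BJ)/def2-SVP. This step's barrier reads 16.1 kcal/mol at B3LYP-D3(BJ)/def2-SVP and 19.8 kcal/mol at ωB97M-V/def2-TZVP, a move by +3.7 kcal/mol. Eight of ten of the 182 steps of its class computed alike show a move between +3.6 kcal/mol and +5.9 kcal/mol, with a median of +4.5 kcal/mol: this step lies inside that span. Take the barrier at B3LYP-D3(BJ)/def2-SVP of a next step computed alike and add the median of its class; the barrier at ωB97M-V/def2-TZVP should lie within 1.4 kcal/mol of that: eight of ten or more of the counted steps lay inside. With no median added, this step's two barriers, 16.1 kcal/mol and 19.8 kcal/mol, are 3.7 kcal/mol apart; counting the median in, the sum is 20.6 kcal/mol, the distance 0.8 kcal/mol: within the allowance. This step belongs to the 182 steps counted.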